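Which bonds change in the step `c1c(ccc(Cl)c1)N/N=C1/c2ccccc2N(C1=O)[CH2:2][C@H:8]([O:1][C:5](=[O:3])C)CSc1nnnn1C>>[C:5](C)([OH:3])=[O:1].c12N(/[CH:2]=[CH:8]/CSc3n(C)nnn3)C(/C(=N\Nc3ccc(Cl)cc3)c1cccc2)=O`, what does its transition state look like, and how high is its barrier?

O3-H2 has to form, and O1-C8 and C2-H2 have to break. As drawn, the step is a loss of acetic acid from an acetate. Comparing the two sides of the drawing, C5-O3 falls to a single bond, C5-O1 rises to a double bond and C8-C2 turns into a double bond.

Now the groups on the reacting atoms. O1 joins C8 to C5, and O3 is the carbonyl oxygen on C5. C8 also bears a methylene group whose sulfur links it to a ring of four nitrogens and one carbon. C2, the neighbour of C8, bears H2 and is bonded to the nitrogen of a five-membered amide ring fused to a benzene ring. That ring also carries a hydrazone unit with a para-chlorophenyl group on its nitrogen. So the hydrogen that leaves sits on the carbon next to the one that loses its oxygen, and the oxygen that takes it up belongs to the same acetate.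

This leaves several open questions. At the saddle point, does H2 sit nearer to C2 or to O3? How long is O1-C8 there? How much double-bond character do C5-O1 and C8-C2 show? How high is the barrier, and where does the step finish?

In the reactant the computation finds O1-C8 measuring 1.44 Å at the start of the path and a C2-H2 distance of 1.09 Å at the reactant end of the path. The acetic acid of the product side shows O3-H2 of length 0.98 Å in the path's last minimum. The optimised transition state has 1.29 Å for O3-H2 and 1.99 Å for O1-C8 and 1.34 Å for C2-H2 in the transition state.

Here Wiberg bond orders are those of GFN2-xTB. The three bonds that form and break carry O3-H2 with a bond order of 0.38 at the transition state, O1-C8 with a bond order of 0.32 and C2-H2 with a bond order of 0.44. Within the acetate and between the two chain carbons, the same structure has C5-O3 with a bond order of 1.41, C5-O1 with a bond order of 1.48 and C8-C2 with a bond order of 1.34.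

That brings the energies.

The energies and structures stem from OrbMol v2 (a neural network potential). The potential approximates ωB97M-V/def2-TZVPD. Each electronic energy includes a correction from a small network trained on like steps at the potential's target DFT level. For these energies, gas-phase free energy (Grimme's treatment of low modes, at 298 K and 1 atm) is meant, counted from the reactant-side minimum. The climb to the transition state comes out as a barrier of 42.1 kcal/mol. For the step as a whole, the calculation returns a 5.7 kcal/mol reaction energy from one end of the path to the other, the products lying together as one complex. A single initial conformer stands behind the barrier. The correction enters the electronic energy only, and the thermal terms are the potential's own.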